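`COC(=O)C[C:9]#[N+:2][S-:8].c1cncc([C:5]#[CH:1])c1>>COC(=O)C[c:9]1[n:2][s:8][c:5](-c2cccnc2)[cH:1]1`

`CCC[C:9]#[N+:2][S-:8].c1cncc([C:5]#[CH:1])c1>>CCC[c:9]1[n:2][s:8][c:5](-c2cccnc2)[cH:1]1`

Each of the two reactions drawn here, read from left to right, is a 1,3-dipolar cycloaddition of a nitrile sulfide to an alkyne.

The (methoxycarbonyl)methyl member and the propyl member share one alkyne, `[CH:1]#[C:5]c1cccnc1`, and one reacting core in the dipole. The alkyne has a triple bond C1-C5: C1 is the terminal carbon and carries hydrogen, and C5 carries a pyridine ring, with one ring carbon between the point of attachment and the ring nitrogen. The dipole is a nitrile sulfide, a chain of C9, N2 and S8 with a triple bond C9-N2, a formal positive charge on N2 and a formal negative charge on S8. Two bonds form in each reaction: C9-C1 joins one end of the dipole to the terminal alkyne carbon, and S8-C5 joins the other end to the carbon bearing the pyridine ring. No drawn bond breaks, and the nitrogen-sulfur link stays in place. C9-N2 and C1-C5 are triple bonds as drawn in the reactants and ring bonds as drawn in the product. The one group that is changed sits on C9, an atom that gains a bond. The (methoxycarbonyl)methyl member carries there a methylene unit bearing a methyl ester, and the propyl member an unbranched chain of three carbons. Each product is an isothiazole, a five-membered ring of one sulfur, one nitrogen and three carbons. The ring carbon C1 keeps its hydrogen and lies between C5 and C9.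

Both kinds of energy rest on the geometries computed at B3LYP-D3(BJ)/def2-SVP, and the harmonic frequencies are computed there too; the level and the medium stay the same throughout: B3LYP-D3(BJ)/def2-SVP, in the gas phase; gaps of 1.0 kcal/mol or less are left uncalled; the zero of both barriers is the separated molecules; zero-point-corrected means that the zero-point energy of the harmonic vibrations is added to the electronic energy.

In electronic energy the barrier is 4.1 kcal/mol for the (methoxycarbonyl)methyl member and 5.8 kcal/mol for the propyl member: the two lie 1.7 kcal/mol apart, and the (methoxycarbonyl)methyl member has the lower barrier.

The (methoxycarbonyl)methyl member's barrier stands at 4.7 kcal/mol and the propyl member's at 6.1 kcal/mol in the zero-point-corrected energy: the two lie 1.4 kcal/mol apart, and the (methoxycarbonyl)methyl member has the lower barrier.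

The change from electronic energy to the zero-point-corrected energy moves the (methoxycarbonyl)methyl member's barrier by +0.6 kcal/mol and the propyl member's by +0.3 kcal/mol: the gap (the propyl member's barrier less the (methoxycarbonyl)methyl member's) goes from +1.7 kcal/mol to +1.4 kcal/mol and so moves by 0.3 kcal/mol.

Across 312 counted pairs of 247 reactions in this class, the same change of the kind of energy moves a barrier by 0.4 kcal/mol in the median and a pair's gap by 0.1 kcal/mol, sizes without sign; eight of ten gaps move by 0.3 kcal/mol or less; the order that is called in electronic energy, in 99 pairs, stands in the zero-point-corrected energy in 96, is turned round in none and is too close to call in 3; the count takes in this pair too.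

If a further pair of this class is in question, carry the gap over from electronic energy to the zero-point-corrected energy unchanged and allow 0.3 kcal/mol, which covers eight cases of ten; a barrier by itself moves by 0.4 kcal/mol in the median, at least twice as far as a gap (0.1 kcal/mol); these numbers are on the change of the kind of energy alone, not on how true the harmonic treatment is.

This pair's gap moves by 0.3 kcal/mol, within the allowance of 0.3 kcal/mol; and the order stands: the lower barrier is the (methoxycarbonyl)methyl member's in electronic energy and in the zero-point-corrected energy.

How often such an estimate holds was counted on some computed cases of the class; for further cases it may hold less often.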